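The bonds to be made and broken stand in the drawn reaction: `C=[C:2]=[C:4](C)C.C[CH2:6][NH:8]O>>C=[C:2]([C:4](C)(C)[NH:8]O)[CH2:6]C`. A carbon-carbon bond forms, a carbon-nitrogen bond forms, a carbon-nitrogen bond breaks and a carbon-carbon double bond becomes a single bond: this step and the other members of its class, steps that start from two molecules, taken from a public data set and computed anew, share this pattern of bonds. In the steps of one class the same bonds change and the same ones share an atom; the members have at most 10 non-hydrogen atoms. C6-C2 and N8-C4 are the new bonds, C6-N8 breaks, and C4-C2 drops to a single bond. One reactant, `C=[C:2]=[C:4](C)C`, is an allene: C2 is its central carbon, with a double bond to a terminal methylene group on one side and a double bond to C4 on the other. C4 is the substituted end of the allene and carries two methyl groups. Neither C2 nor C4 bears a hydrogen. The other reactant, `C[CH2:6][NH:8]O`, is a hydroxylamine with an ethyl group on nitrogen: N8 bears that ethyl group, one hydrogen and a hydroxyl group, and C6 is the methylene carbon of the ethyl group, attached to N8 and carrying a methyl group. At the saddle point the reacting atoms C2, C4, N8 and C6 form a ring of four atoms. In the product, `C=[C:2]([CH2:6]C)[C:4](C)(C)[NH:8]O`, C2 bears the ethyl group, and C4 is a saturated carbon bearing two methyl groups, C2 and N8, with the hydrogen and the hydroxyl group on N8. On geometries from B3LYP-D3(BJ)/def2-SVP throughout: electronic energies in the gas phase, with barriers from the separated molecules. -2.0 kcal/mol: by so much this step's barrier moves from M06-2X/def2-TZVP, 76.2 kcal/mol, to ωB97M-V/def2-TZVP, 74.2 kcal/mol. In its class, 217 steps computed alike, the same change comes to -0.9 kcal/mol in the median and to between -2.0 kcal/mol and +0.2 kcal/mol in eight of ten: this step lies at the lower edge of that span. The class's median move, -0.9 kcal/mol, is smaller than the allowance, so it is the allowance that counts; for a next step of this class computed alike, add the class's median to its barrier at M06-2X/def2-TZVP and allow 1.1 kcal/mol either way for the barrier at ωB97M-V/def2-TZVP: eight of ten or more of the counted steps lay inside. This step's own barriers, 76.2 kcal/mol at M06-2X/def2-TZVP and 74.2 kcal/mol at ωB97M-V/def2-TZVP, differ by 2.0 kcal/mol; with the median added the sum reads 75.3 kcal/mol and misses by 1.1 kcal/mol: within the allowance. This step is itself among the 217 steps counted.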